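`C[N:9]=[N+:3]=[N-:8].Fc1cc(F)cc([C:4]#[CH:6])c1>>C[n:9]1[n:3][n:8][c:4](-c2cc(F)cc(F)c2)[cH:6]1`

`C[N:9]=[N+:3]=[N-:8].c1coc([C:4]#[CH:6])n1>>C[n:9]1[n:3][n:8][c:4](-c2ncco2)[cH:6]1`

Taken from left to right as drawn, the one reaction is a 1,3-dipolar cycloaddition of an azide to an alkyne and so is the other.

The single change between the two structures is the group on C4: the 3,5-difluorophenyl member carries a 3,5-difluorophenyl ring there, the oxazol-2-yl member an oxazol-2-yl ring. On the left-hand side of each reaction stand two separate molecules: methyl azide, with its nitrogen chain N9, N3, N8, and a terminal alkyne, whose triple bond joins C4 to C6. On the right-hand side stands one molecule, a triazole, in which N9, N3, N8, C4 and C6 make up a five-membered ring with the methyl group on N9. Two bonds form, N9-C6 and N8-C4, and they close that ring. Neither reaction breaks a drawn connection between two atoms; what is gone on the right-hand side is the triple bond between C4 and C6, now a ring bond, and the formal charges on N3 and N8. In both members the group is bonded directly to C4, one of the atoms whose bonds change: on the left-hand side C4 is an alkyne carbon, on the right-hand side the ring carbon that holds the new bond to N8. The atom of the group bonded to C4 is a carbon in each member. In the oxazol-2-yl member that carbon stands between the oxygen and the nitrogen of its ring; in the 3,5-difluorophenyl member the two fluorine atoms sit further off on the ring.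

Two reaction energies within 1.0 kcal/mol of each other are too close to call; otherwise the more negative one is named as the lower; only the kind of energy changes; level and medium stay B3LYP-D3(BJ)/def2-SVP and the gas phase; for both members the reaction energy is taken between the separate, relaxed molecules of the two sides, right-hand side less left-hand side; the same structures, optimised at B3LYP-D3(BJ)/def2-SVP, are used for both kinds of energy, and the harmonic frequencies come from that level; in the free energies the temperature is 298.15 K and each molecule is an ideal gas at 1 atm; where two molecules become one, the free motion of two is traded for vibration in one, and the entropy so lost puts the reaction energy in free energy above the electronic one.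

Taken in electronic energy, the reaction energy is -76.9 kcal/mol in the 3,5-difluorophenyl member's case and -78.3 kcal/mol in the oxazol-2-yl member's: a difference of 1.4 kcal/mol, and the oxazol-2-yl member lies lower.

In free energy the 3,5-difluorophenyl member shows a reaction energy of -59.4 kcal/mol, the oxazol-2-yl member one of -60.7 kcal/mol, so that the oxazol-2-yl member lies 1.3 kcal/mol lower.

Subtracting the 3,5-difluorophenyl member's reaction energy from the oxazol-2-yl member's gives the energy of a formal exchange: the oxazol-2-yl member's reaction forwards, the 3,5-difluorophenyl member's backwards.

From electronic energy to free energy, +17.5 kcal/mol is the shift of the 3,5-difluorophenyl member's reaction energy and +17.6 kcal/mol that of the oxazol-2-yl member's; the difference reads -1.4 kcal/mol in electronic energy and -1.3 kcal/mol in free energy and so changes by 0.1 kcal/mol.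

From 327 reactions of this class 420 pairs were formed and counted: a reaction energy shifts by 18.2 kcal/mol in the median, a difference by 0.4 kcal/mol (sizes only); eight in ten differences change by 0.8 kcal/mol at most; ranking is possible in electronic energy for 264 pairs: in free energy the ranking comes out the same in 225, opposite in none, too close to call in 39; this pair was itself counted.

If a further pair from the class is to be judged, the difference in electronic energy is kept as the estimate in free energy, with 0.8 kcal/mol either way covering eight cases out of ten; the lower member stays the lower in 225 of 264 pairs that can be ranked; the 0.4 kcal/mol of a difference compares with 18.2 kcal/mol for a reaction energy on its own: at least double; the 0.8 kcal/mol reflects how the differences scatter, not how accurate the harmonic treatment is.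

This pair: a change of 0.1 kcal/mol in the difference, within the 0.8 kcal/mol that covers eight pairs in ten; in electronic energy as in free energy, the lower reaction energy belongs to the oxazol-2-yl member.

How often such an estimate holds was counted on some computed cases of the class; for further cases it may hold less often.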